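The bonds to be made and broken are read from the labelled reaction `[CH:4]#[N+:7][NH-:3].CCOC(=O)[C:6]#[CH:8]>>CCOC(=O)[c:6]1[cH:4][n:7][nH:3][cH:8]1`. The step drawn here, read from left to right, is a 1,3-dipolar cycloaddition of a nitrile imine to an alkyne. C4-C6 and N3-C8 are the two bonds that form, and no bond breaks as drawn. One reactant, `[CH:4]#[N+:7][NH-:3]`, is the parent nitrile imine, a chain of three heavy atoms. C4 at one end bears one hydrogen and is joined by a triple bond to N7. N7 carries a formal positive charge and no hydrogen, and a single bond links it to N3. N3 at the other end bears one hydrogen and a formal negative charge, and the molecule is neutral overall. The other reactant, `CCOC(=O)[C:6]#[CH:8]`, is ethyl propiolate, a terminal alkyne with the triple bond C6-C8. C8 bears one hydrogen. C6 bears no hydrogen and carries the ethyl ester group, attached through its carbonyl carbon. The labels pair the ends of the two molecules: the carbon end of the nitrile imine, C4, is joined to the alkyne carbon that bears the ester group, C6, and the nitrogen end, N3, is joined to the terminal alkyne carbon, C8. The product, `CCOC(=O)[c:6]1[cH:4][n:7][nH:3][cH:8]1`, holds a new ring of five atoms, closed by these two new bonds and running C4, N7, N3, C8, C6. C4-N7 and C6-C8 are triple bonds no longer, and both formal charges are gone. N3, C4 and C8 each keep their hydrogen, and C6 keeps the ester group. In this class two molecules meet at the saddle point; level, geometries and harmonic frequencies: B3LYP-D3(BJ)/def2-SVP; ideal gases, 298.15 K, 1 atm each; barriers count from the separated molecules. From electronic to Gibbs free energy a barrier adds three changes: zero-point energy, thermal enthalpy, and entropy times minus the temperature. In electronic energy 2.7 kcal/mol, in free energy 14.4 kcal/mol: this reaction's correction comes to +11.7 kcal/mol. Two molecules become one unit at the saddle point, so free motion turns into vibration: the entropy term alone comes to +11.2 kcal/mol. 108 reactions of the class are counted: their median correction is +12.3 kcal/mol, and four of five run from +11.3 kcal/mol to +13.9 kcal/mol; here it lies inside that range. A margin of 1.6 kcal/mol around the electronic barrier plus 12.3 kcal/mol took in at least four in five of these reactions: keep it for a further reaction. This reaction's own sum, 15.0 kcal/mol, misses the computed 14.4 kcal/mol by 0.6 kcal/mol: inside the margin.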